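The forecaster comes to the board with the structures, the bonds that change, the level and the medium, and it sees no number of the calculation. We stand in its place for a moment and write the step out: `O=[S@@:6]1[CH2:3][CH:9]=[CH:8][C@H:4](C2CCC2)[O:5]1>>O=[S:6]=[O:5].C1CC(/[CH:4]=[CH:8]/[CH:9]=[CH2:3])C1`. As drawn, from left to right, this step is a retro-hetero-Diels-Alder loss of sulfur dioxide from a sultine to a diene.

Let us read the left side slowly. The sultine ring has six members: S6, C3, C9, C8, C4 and O5, in that order around the ring. S6 also carries an oxygen outside the ring, C3 is a methylene end, C4 bears the cyclobutyl group, and C9 and C8 share the ring double bond. Two bonds break, C3-S6 and C4-O5. On the right side, C3-C9 rises to a double bond, C8-C4 rises to a double bond, C9-C8 drops to a single bond, and O5-S6 rises to a double bond, so the ring oxygen and the sulfur leave with the outer oxygen as sulfur dioxide.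

What would somebody with only this drawing say about the barrier? The forecaster reasoned that making sulfur dioxide and a conjugated diene would give the step its push. It judged the carbon-sulfur bond to be long and weak, and it judged the carbon-oxygen bond to be polarized toward a good leaving oxygen. The cyclobutyl group on C4 was thought to be a simple alkyl donor that would ease the barrier slightly. The forecaster inferred a figure for the barrier from those points.

And the geometry? The forecaster pictured the carbon-sulfur bond as intrinsically long and soft, and it guessed a stretched length from that softness. The forecaster thought that allylic and alkyl stabilization at C4 would assist the carbon-oxygen bond, and it guessed a separate length for that bond. The forecaster reasoned that bond breaking would dominate the energy change, and it expected a central transition state, midway between reactant and products.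

Now we turn to the calculation, and we take the energy up front. Energies are given in electronic energy at ωB97M-V/def2-TZVP//B3LYP-D3(BJ)/def2-SVP in the gas phase, unless something else is named, and a barrier is counted from the reactant at its lowest located minimum. For the climb from the sultine the calculation gives a 22.7 kcal/mol barrier in electronic energy above the reactant at its lowest located minimum at ωB97M-V/def2-TZVP//B3LYP-D3(BJ)/def2-SVP in the gas phase. The blind forecast of 25.0 kcal/mol for the barrier in electronic energy above the reactant at its lowest located minimum at ωB97M-V/def2-TZVP//B3LYP-D3(BJ)/def2-SVP in the gas phase was 2.3 kcal/mol too high. For the overall step we have a reaction energy in electronic energy between the separate, relaxed molecules of the two sides at ωB97M-V/def2-TZVP//B3LYP-D3(BJ)/def2-SVP in the gas phase that comes to 8.7 kcal/mol.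

We look at the breaking bonds one at a time. The optimised structures have a C3-S6 distance of 1.85 Å at the reactant end of the path and a C3-S6 distance of 2.24 Å at the transition state. The forecast of 2.45 Å for C3-S6 was 0.21 Å too long. On the oxygen side we read a C4-O5 distance of 1.44 Å at the reactant end of the path and a C4-O5 distance of 1.98 Å at the transition state. The forecast of 2.05 Å for C4-O5 was 0.07 Å too long, which counts as a hit.

The path has a single stage. To follow the electrons along it, we fix our terms. Bond orders are Wiberg bond orders in the IAO basis and charges are IAO charges, at B3LYP-D3(BJ)/def2-SVP. Within the ring the transition state shows a bond order of 0.43 for C3-S6 at the transition state and a bond order of 0.38 for C4-O5. The carbon chain of the emerging diene carries a bond order of 1.35 for C3-C9, a bond order of 1.36 for C8-C4 and a bond order of 1.49 for C9-C8. At the link between sulfur and ring oxygen the transition state has a bond order of 1.08 for O5-S6. For the ring oxygen the calculation has O5 with a charge of -0.57 e at the reactant end of the path and O5 with a charge of -0.71 e at the transition state. The sulfur beside it shows S6 with a charge of 1.25 e at the reactant end of the path and S6 with a charge of 1.27 e at the transition state.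

How far have the two breaking bonds come? C3-S6 stands at 52% of its change in bond order, and C4-O5 stands at 60% of its change in bond order. On average the two breaking bonds stand at 56% of their change in bond order. The blind forecast that the transition state would be central holds: this is a central transition state.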